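Bonds to make and break in `C[Si](C)(C)[C:7]([CH:2]=[CH2:9])=[N+:4]=[N-:5]>>C[Si](C)(C)[C:7]1=[CH:2][CH2:9][N:5]=[N:4]1`: C9-N5 forms, C2-C7 rises to a double bond, C9-C2 drops to a single bond, and C7-N4 drops to a single bond. As drawn, from left to right, this step is a 1,5-electrocyclisation of a vinyldiazo compound to a 3H-pyrazole.

Note to self: start on the left. The reactant is an open chain. C7 is the diazo carbon: it carries N4, and N4 carries N5, the terminal nitrogen. As drawn, N4 has the formal plus charge and N5 the formal minus charge. C7 has two further neighbours, the silicon of a trimethylsilyl group and C2, the inner carbon of a vinyl group. C2 bears one hydrogen, and C9, the outer carbon of the vinyl group, is a methylene end with two hydrogens. So the chain of reacting atoms runs C9, C2, C7, N4, N5, and its two ends are C9 and N5. N5 has no substituent at all, and C9 has just its two hydrogens. The one group beyond hydrogen on the chain is the trimethylsilyl group, and it stands on C7, the middle atom of the five, with C2 and N4 as its neighbours along the chain.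

Now the right side. Joining the two ends closes a five-membered ring: C7, C2, C9, N5, N4, and back to C7. The formal charges are gone from the product. C7 keeps its silicon and stands in the ring with a double bond to C2 and a single bond to N4. C9 keeps both hydrogens and is now the saturated ring carbon, bonded to C2 and N5. C2 keeps its hydrogen. N4 and N5 stay bonded to each other, and neither carries a hydrogen. No hydrogen moves and no atom leaves, so the product is an isomer of the reactant. Nothing breaks outright in the drawing: the sole new connection is C9-N5, and the other changes are shifts of double bonds along the chain. Bookkeeping for the drawing: three double bonds on the left, two on the right, plus the new single bond. The trimethylsilyl group stays attached to C7 on both sides.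

At B3LYP-D3(BJ)/def2-SVP in the gas phase: electronic energies, counted from the minimum at the reactant end of the path; a bond's progress is the share made of its change in Wiberg bond order between the path's two ends. 28.9 kcal/mol up to the saddle point, -1.9 kcal/mol from end to end of the path. The saddle point in numbers: C9-N5 2.17 Å (bond order 0.46). The forming bond has come 41% of its way at the saddle point; the 58 steps of its class computed alike show a median of 41%, eight of ten between 38% and 43%: this step lies inside that span. Cut in two at their median reaction energy, -2.4 kcal/mol, these steps part so: the half with the lower reaction energies has its saddle points at a median of 40%, the other half at 42%: in this class the bonds have come less far at the saddle points of the steps with the lower reaction energies; this step is of the half with the higher reaction energies. Beside two other classes computed alike, from the most downhill on, each with its median reaction energy and the median of how far the bonds have come at its saddle points: 165 steps of the kind a Curtius rearrangement: -47.7 kcal/mol, 35%; 120 steps of the kind a propargyl Claisen-type [3,3]-sigmatropic rearrangement to an allene: -24.9 kcal/mol, 38%; this step's own class, 58 steps: -2.4 kcal/mol, 41%. Eight of ten or more of the steps of this step's class keep within 3 points of its median; allow for as much on a next step of the class; less far the lower that next step's reaction energy. On the same geometries the more reliable ωB97M-V/def2-TZVP gives this step a reaction energy of -9.3 kcal/mol. At ωB97M-V/def2-TZVP the median reaction energy for this step's class would be about -9 kcal/mol in place of -2.4 kcal/mol. At ωB97M-V/def2-TZVP the median reaction energy for the Curtius rearrangement would be about -56 kcal/mol in place of -47.7 kcal/mol.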